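As drawn, the nitrone `CC(=O)/[CH:7]=[N+:5](/C)[O-:6]` has an acetyl group on C7, and that carbon is double-bonded to N5. N5 bears a methyl group and O6, with a formal positive charge on N5 and a formal negative charge on O6. The alkyne `FC(F)(F)[C:8]#[CH:1]` has a trifluoromethyl group on C8, while C1 is its terminal carbon and bears a hydrogen. C7 and O6 can each bond to either alkyne carbon, so two ways of joining the molecules can be drawn.

One of them, the substituted carbon at carbon path, is written `CC(=O)/[CH:7]=[N+:5](/C)[O-:6].FC(F)(F)[C:8]#[CH:1]>>CC(=O)[C@@H:7]1[N:5](C)[O:6][CH:1]=[C:8]1C(F)(F)F`. Its new bonds are C7-C8 and O6-C1. The other, the substituted carbon at oxygen path, is written `CC(=O)/[CH:7]=[N+:5](/C)[O-:6].FC(F)(F)[C:8]#[CH:1]>>CC(=O)[C@@H:7]1[N:5](C)[O:6][C:8](C(F)(F)F)=[CH:1]1`. Its new bonds are C7-C1 and O6-C8. On either path C7-N5 drops to a single bond, and the triple bond C8-C1 becomes a double bond. The ring in each product has five atoms: C7, N5, O6, C1 and C8. The products, `CC(=O)[C@H:7]1[C:8](C(F)(F)F)=[CH:1][O:6][N:5]1C` and `CC(=O)[C@H:7]1[CH:1]=[C:8](C(F)(F)F)[O:6][N:5]1C`, carry the trifluoromethyl group at different ring positions, next to C7 in the one and next to O6 in the other. Both transition states have the reacting atoms in a ring of five atoms, and in both the acetyl carbonyl group is s-trans to the reacting C7-N5 double bond.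

The forecaster reasoned that a plain donor nitrone would place O6 on C1 and C8 next to C7. It reasoned that the acetyl group on C7 would weaken that donor interaction and make the reverse one count for more. In the reverse interaction C7 should be the larger terminus and should pair with C1. The forecaster argued that the trifluoromethyl group on C8 would sit more easily beside the small O6 than beside C7 with its acetyl group. The forecaster expected that the substituted carbon at oxygen path would have the lower barrier.

Throughout, barriers are counted from the separated molecules; unless something else is named they are given in electronic energy, in the gas phase, at ωB97M-V/def2-TZVP//B3LYP-D3(BJ)/def2-SVP. The blind forecast that the substituted carbon at oxygen path would have the lower barrier does not hold: the barrier in electronic energy above the separated molecules at ωB97M-V/def2-TZVP//B3LYP-D3(BJ)/def2-SVP in the gas phase on the substituted carbon at oxygen path, 8.1 kcal/mol, and that on the substituted carbon at carbon path, 8.9 kcal/mol, are about the same. The barrier in electronic energy above the separated molecules at ωB97M-V/def2-TZVP//B3LYP-D3(BJ)/def2-SVP in the gas phase of the substituted carbon at carbon path and that of the substituted carbon at oxygen path lie 0.8 kcal/mol apart, which counts as about the same. For the choice between the two ring closures, the substituted carbon at oxygen path and the substituted carbon at carbon path lie too close to name a winner.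

What, then, do the two transition states look like? Here the charges are IAO charges and the bond orders are of Wiberg's kind, in the IAO basis, at B3LYP-D3(BJ)/def2-SVP. Set side by side, the two paths are about the same in the mean share of their change in bond order that the two forming bonds have made, the charge on C7, the charge on O6 and the synchronicity, all at the transition state. As to where the saddle points stand between the separated molecules and the products, the transition state is early in both paths. The two forming bonds of the substituted carbon at carbon path can be compared directly: at the transition state of the substituted carbon at carbon path, O6-C1 and C7-C8 are about equally far along.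

The paths part at the alkyne carbons, each of which meets C7 on one path and O6 on the other. On the substituted carbon at oxygen path, C1 is the carbon meeting C7 and C8 the carbon meeting O6. There the optimised structure has a charge of -0.20 e on C1 at the transition state of the substituted carbon at oxygen path and a charge of -0.05 e on C8. On the substituted carbon at carbon path the roles change places, with C8 meeting C7 and C1 meeting O6. That saddle point has a charge of -0.16 e on C8 at the transition state of the substituted carbon at carbon path and a charge of -0.10 e on C1.

A second pair of barriers can be set beside the first: the barrier in electronic energy above the separated molecules at B3LYP-D3(BJ)/def2-SVP in the gas phase on the substituted carbon at oxygen path, 4.7 kcal/mol, and that on the substituted carbon at carbon path, 4.8 kcal/mol, are about the same. Beyond the saddle points lie the two products named above, and for them the reaction energy in electronic energy between the separate, relaxed molecules of the two sides at ωB97M-V/def2-TZVP//B3LYP-D3(BJ)/def2-SVP in the gas phase on the substituted carbon at carbon path, -55.8 kcal/mol, is lower than that on the substituted carbon at oxygen path, -53.5 kcal/mol.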